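How high is the barrier for this step, `Fc1c(F)c(F)c(C2=CC[N@+:9]([CH2:1][CH:2]=[CH2:3])([O-:6])C2)c(F)c1F>>C1(c2c(c(F)c(F)c(F)c2F)F)C[N:9]([O:6][CH2:3][CH:2]=[CH2:1])CC=1`, and how long are the two changing bonds at its transition state?

Let us take it patiently, beginning with a forecaster who worked blind. That forecaster could see the structures, the bonds that change, the level, the medium and what was asked. It could see no number of the calculation.

You can read the same things off the drawing. The reactant holds a five-membered ring with one double bond, and a pentafluorophenyl group stands on that double bond. N9 carries a formal positive charge and O6 a formal negative one. An allyl chain of C1, C2 and C3 is bonded to N9 through C1. Between the two sides, C3-O6 forms and C1-N9 breaks. C2-C1 turns into a double bond and C3-C2 turns into a single bond. In the product, O6 is bonded to both N9 and C3, and neither atom bears a formal charge.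

This is a [2,3]-sigmatropic shift of an N-allyl amine oxide.

Now follow the forecaster's thinking. The forecaster reasoned that turning the charge-separated nitrogen-oxygen bond into a neutral hydroxylamine ether would give a large driving force. The step should therefore be strongly exothermic, with an early transition state. Such a transition state should leave C1-N9 stretched only moderately and C3-O6 long. The forecaster judged the net effect of the remote pentafluorophenyl group to be small. The forecaster reasoned that the polar reactant would sit relatively high in the gas phase, and that this would bring the barrier down.

Now for the calculation, one item at a time.

A neural network potential named OrbMol v2 yielded both geometries and energies. For everything below, barriers count from the path's first minimum, in gas-phase electronic energy.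

Look at the bond that breaks. The reactant has C1-N9 of length 1.51 Å in the path's first minimum, and the saddle point has C1-N9 at 1.96 Å at the saddle point. The forecast of 2.00 Å for C1-N9 is 0.04 Å longer than the calculated value.

Turn to the bond that forms. The product has C3-O6 of length 1.43 Å at the end of the path, and the saddle point has C3-O6 of length 1.93 Å at the saddle point. The guess of 2.15 Å for C3-O6 is 0.22 Å longer than the calculated value.

Lengths are one measure, and bond orders are another. Wiberg bond orders were taken from GFN2-xTB. For the two bonds drawn as forming and breaking, the computation yields C3-O6 with a bond order of 0.45 in the transition structure and C1-N9 with a bond order of 0.38. The allyl chain shows C2-C1 with a bond order of 1.47 and C3-C2 with a bond order of 1.42. These bond orders put the transition state later than the early one that the forecaster expected.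

That leaves the energy, which was your opening question. This step has a reaction energy of -12.7 kcal/mol between the minima at either end. The calculation puts its height at a 22.1 kcal/mol barrier. The blind guess of 16.0 kcal/mol for the barrier lies 6.1 kcal/mol under the calculated value. The path started from a single starting conformer. The potential approximates ωB97M-V with def2-TZVPD. One shift fitted to DFT on similar steps lowered the energy of the saddle point by three tenths of a kcal/mol.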